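I start with what the forecaster could see. It had the structures, the bonds that change, the level and the medium. It had no number from the calculation. I write the step down as it had it: `C[S:5]CCCC#N.C[C@:2]1(C(F)(F)F)[O:9][O:3]1>>C[S@@:5](CCCC#N)=[O:9].C[C:2](C(F)(F)F)=[O:3]`.

As drawn, from left to right, this step is an oxidation of a sulfide to a sulfoxide by a dioxirane.

Partner A is `C[S:5]CCCC#N`, which bears S5, and partner B is `C[C:2]1(C(F)(F)F)[O:9][O:3]1`, which bears C2, O3 and O9.

I read the drawing. S5 sits between a methyl group and a chain that ends in a cyano group. C2 carries a methyl group and a trifluoromethyl group. O9 and O3 are bonded to each other and to C2, and these three atoms make a three-membered ring. S5-O9 forms. O9-O3 breaks. O9-C2 breaks. O3-C2 rises to a double bond.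

Now the forecaster's reasoning. It pictured S5 attacking O9 as a displacement at oxygen. The forecaster reasoned that the trifluoromethyl group should make the ring oxygens more electrophilic. It thought the cyano group should be too remote to weaken S5 as a donor. The forecaster expected a strongly exothermic step. It reasoned that the transition state should therefore come early. It concluded with a single figure for the barrier from the complex.

It also guessed two lengths. The forecaster thought that O9-O3 should do most of the breaking at the transition state. It expected that bond to be stretched well past its equilibrium length and still unbroken. The forecaster reasoned that O9-C2 should trail that bond. It argued that the carbonyl would form only once O3 had gained its lone pair. It expected O9-C2 to be only modestly lengthened from its ring value.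

Now I go to the calculation. The saddle point has a single imaginary frequency of 138i cm-1. I look at that mode. Of the stretching of the three forming and breaking bonds in the imaginary mode, S5-O9 makes up 68%.

I take O9-O3 next. The ring starts with an O9-O3 distance of 1.51 Å at the reactant end of the path. The saddle point has an O9-O3 distance of 1.72 Å at the transition state. The forecast of 1.95 Å for O9-O3 turned out 0.23 Å too long.

Then the other ring bond. The ring starts with an O9-C2 distance of 1.38 Å at the reactant end of the path. The saddle point has an O9-C2 distance of 1.39 Å at the transition state. The forecast of 1.46 Å for O9-C2 turned out 0.07 Å too long, which counts as a hit.

Then the new bond. The saddle point has an S5-O9 distance of 2.41 Å, and the path closes with an S5-O9 distance of 1.52 Å at the product end of the path.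

How far have the bonds come? I need a convention here: the charges are IAO charges and the bond orders are of Wiberg's kind, in the IAO basis, at B3LYP-D3(BJ)/def2-SVP. S5-O9 has made 21% of its change in bond order at the transition state. O9-O3 has made 28% of its change in bond order. O9-C2 has made 1% of its change in bond order. Over all three, the three forming and breaking bonds have made 17% of their change in bond order on average. The blind forecast that the transition state would be early holds: the transition state is early.

I move on to the charge. Partner A has given up 0.28 e of charge at the transition state, and partner B has taken up 0.28 e of charge at the transition state. At the sulfur I read a charge of 0.08 e on S5 at the reactant end of the path, then a charge of 0.28 e on S5 at the transition state. At the departing oxygen I read a charge of -0.23 e on O3 at the reactant end of the path, then a charge of -0.34 e on O3 at the transition state.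

The frontier orbitals come next. I set the HOMO of partner A at -6.2 eV at B3LYP-D3(BJ)/def2-SVP beside the LUMO of partner B at -1.4 eV at B3LYP-D3(BJ)/def2-SVP. The gap from the HOMO of partner B to the LUMO of partner A at B3LYP-D3(BJ)/def2-SVP, 8.7 eV, is larger than the gap from the HOMO of partner A to the LUMO of partner B at B3LYP-D3(BJ)/def2-SVP, 4.8 eV.

Energies remain. Unless the sentence names something else, read every energy as electronic energy at ωB97M-V/def2-TZVP on geometries from B3LYP-D3(BJ)/def2-SVP in the gas phase and every barrier as measured from the complex of the two partners. I begin with the cost of bending the partners. The electronic distortion energy of partner A at B3LYP-D3(BJ)/def2-SVP in the gas phase, 2.0 kcal/mol, is smaller than that of partner B, 10.2 kcal/mol. Against that stands an electronic interaction energy of -17.5 kcal/mol between the two distorted partners at the transition state at B3LYP-D3(BJ)/def2-SVP in the gas phase.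

The overall step comes out with a -55.5 kcal/mol reaction energy in electronic energy between the minima at the two ends of the path at ωB97M-V/def2-TZVP//B3LYP-D3(BJ)/def2-SVP in the gas phase.

I finish on the climb itself. The calculation has a barrier of 9.4 kcal/mol in electronic energy above the complex of the two partners at ωB97M-V/def2-TZVP//B3LYP-D3(BJ)/def2-SVP in the gas phase. The blind forecast of 9.0 kcal/mol for the barrier in electronic energy above the complex of the two partners at ωB97M-V/def2-TZVP//B3LYP-D3(BJ)/def2-SVP in the gas phase turned out 0.4 kcal/mol too low, which counts as a hit.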